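`CC[N-:9]/[N+:5](C)=[N:1]/C.[CH:7]#[CH:6]>>CC[N:9]1[N:5](C)[N:1](C)[CH:7]=[CH:6]1`

`C/[N:1]=[N+:5](\C)[N-:9]C(=O)C(F)(F)F.[CH:7]#[CH:6]>>C[N:1]1[N:5](C)[N:9](C(=O)C(F)(F)F)[CH:6]=[CH:7]1`

Taken from left to right as drawn, the one reaction is a 1,3-dipolar cycloaddition of an azimine to an alkyne and so is the other.

Both members start from the same alkyne, with its carbons C6 and C7, and from an azimine chain N1, N5, N9 in which N1 and N5 each carry a methyl group. On the left-hand side of each stand two separate molecules: the open chain, with a double bond between N1 and N5, a positive formal charge on N5 and a negative one on N9, and the alkyne, with its triple bond C7-C6. On the right-hand side stands one neutral molecule, a five-membered ring of N1, N5, N9, C6 and C7. Two bonds form in both members: N1-C7 and N9-C6. N1-N5 drops to a single bond, C7-C6 is a double bond in the ring, and the formal charges on N5 and N9 are gone. The one group that is changed sits on N9, an atom that takes a new bond. In the ethyl member N9 carries an ethyl group, in the open chain and in the ring; in the trifluoroacetyl member N9 carries, on both sides, a trifluoroacetyl group, bonded through its carbonyl carbon, with the three fluorines on the carbon beyond it.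

The same structures, those optimised at B3LYP-D3(BJ)/def2-SVP, are used at both levels; right-hand side less left-hand side, taken between the separate, relaxed molecules of the two sides: that is either member's reaction energy; gas phase and electronic energy are common to the four reaction energies; two reaction energies within 1.0 kcal/mol of each other are too close to call; otherwise the more negative one is named as the lower.

The ethyl member's reaction energy at B3LYP-D3(BJ)/def2-SVP amounts to -55.8 kcal/mol, the trifluoroacetyl member's to -64.6 kcal/mol; the two differ by 8.8 kcal/mol, with the trifluoroacetyl member the lower.

For the reaction energy at B3LYP-D3(BJ)/def2-TZVP the calculation returns -48.0 kcal/mol for the ethyl member and -55.1 kcal/mol for the trifluoroacetyl member: the trifluoroacetyl member is lower in reaction energy by 7.1 kcal/mol.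

The trifluoroacetyl member's reaction energy less the ethyl member's equals the energy of an exchange on paper, in which the trifluoroacetyl member's reaction runs forwards and the ethyl member's backwards.

The ethyl member's reaction energy shifts by +7.8 kcal/mol between B3LYP-D3(BJ)/def2-SVP and B3LYP-D3(BJ)/def2-TZVP; the trifluoroacetyl member's shifts by +9.5 kcal/mol; the difference between the two changes by 1.7 kcal/mol, from -8.8 kcal/mol to -7.1 kcal/mol.

Within the class (570 counted pairs from 377 reactions), the median sizes are 9.5 kcal/mol for the shift of a reaction energy and 1.1 kcal/mol for the change of a difference; in eight pairs out of ten the change stays at 1.8 kcal/mol or less; 447 pairs can be ranked at B3LYP-D3(BJ)/def2-SVP, and at B3LYP-D3(BJ)/def2-TZVP the ranking is unchanged in 411, reversed in none and lost, as too close, in 36; this pair was itself counted.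

Given a further pair from this class, no correction is applied: the difference at B3LYP-D3(BJ)/def2-SVP is taken over at B3LYP-D3(BJ)/def2-TZVP, and eight times out of ten that misses by 1.8 kcal/mol or less; in 411 of the 447 ranked pairs the lower member stays the same; the 1.1 kcal/mol of a difference compares with 9.5 kcal/mol for a reaction energy on its own: at least double; what is measured is the change of level, not the error of either level.

This pair's own difference changes by 1.7 kcal/mol between the two settings, within the rule's 1.8 kcal/mol; the trifluoroacetyl member stays the lower member, at B3LYP-D3(BJ)/def2-SVP and at B3LYP-D3(BJ)/def2-TZVP.

How often such an estimate holds was counted on some computed cases of the class; for further cases it may hold less often.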